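`C[C@@:2]1(c2ccc([N+](=O)[O-])cc2)[CH:6]=[CH:5][O:9]1`

The bond that has to be broken is O9-C2, and none has to be made between atoms not already joined: the labelled reaction is `C[C@@:2]1(c2ccc([N+](=O)[O-])cc2)[CH:6]=[CH:5][O:9]1>>C/[C:2](c1ccc([N+](=O)[O-])cc1)=[CH:6]/[CH:5]=[O:9]`. The step drawn here, read from left to right, is a four-electron ring opening of a 2H-oxete. The reactant is a single molecule built on a four-membered ring of C2, C6, C5 and O9. O9 is the ring oxygen, joined by single bonds to C2 and to C5. C5 and C6 each carry one hydrogen, and the double bond of the ring lies between them. C2 is the saturated ring carbon: besides its bonds to O9 and C6, it carries two substituents outside the ring, a methyl group and a para-nitrophenyl group. It is a stereocentre, with its configuration specified in the drawing. The aryl group is attached to C2 through one benzene carbon, and the nitro group stands on the benzene carbon opposite that point of attachment. No bond within the methyl group or the aryl group is among those that change, and neither hydrogen on C5 or C6 moves. There is no second reactant, and nothing is lost: the two sides of the reaction hold the same atoms, so reactant and product are isomers. O9-C2 breaks, and the ring is open. O9-C5 rises to a double bond. C6-C2 rises to a double bond. C5-C6 drops to a single bond. The product is an open-chain unsaturated aldehyde, with O9 now the carbonyl oxygen on C5, while C2 has become an alkene carbon bearing the methyl and aryl groups and is a stereocentre no more. Counted from the reactant at its lowest located minimum; in this class one molecule passes through the saddle point; all at B3LYP-D3(BJ)/def2-SVP, geometries and harmonic frequencies too, as an ideal gas at 298.15 K and 1 atm. The Gibbs free energy of activation is the electronic barrier plus the changes in zero-point energy and thermal enthalpy, plus the entropy term, which is minus the temperature times the change in entropy. 22.4 kcal/mol in electronic energy, 20.3 kcal/mol in free energy: a correction of -2.1 kcal/mol. The entropy term alone comes to -0.4 kcal/mol: a single molecule keeps its translation and nearly all its rotation on the way to the saddle point. 212 reactions counted for the class: a median correction of -1.9 kcal/mol, four in five between -2.6 kcal/mol and -1.0 kcal/mol; here it lies inside that range. A margin of 0.9 kcal/mol around the electronic barrier less 1.9 kcal/mol took in at least four in five of these reactions: keep it for a further reaction. What the median correction gives here, 20.5 kcal/mol, misses the computed 20.3 kcal/mol by 0.2 kcal/mol: inside the margin.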